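`C=C[C:1]#[N+:9][O-:6].CO[C:5]#[CH:7]`

Five reacting atoms make up the ring to watch: C1, N9 and O6 from one molecule, C5 and C7 from the other, in `C=C[C:1]#[N+:9][O-:6].CO[C:5]#[CH:7]>>C=C[c:1]1[n:9][o:6][cH:7][c:5]1OC`. In the molecule with three of them, C1 is triple-bonded to N9, N9 carries a formal positive charge, and O6 on N9 carries a formal negative charge. A vinyl group sits on C1. The other molecule is a carbon-carbon triple bond, C5 to C7, with a methoxy group on C5 and a hydrogen on C7. C1 and O6 are the ends of the three-atom chain, and C5 and C7 are the two ends of the triple bond. Two bonds form: C1-C5 and O6-C7. C1-N9 drops from triple to double, and C5-C7 drops from triple to double. The product holds a new five-membered ring with no formal charges, and in it C1 now bears the vinyl group, C5 the methoxy group and C7 the hydrogen. This reaction's class has a card (the numbers of one class's reactions, counted together), which rests on 47 reactions of our own computing; each is, as drawn, a 1,3-dipolar cycloaddition of a nitrile oxide to an alkyne; all of them pair a nitrile oxide with a terminal alkyne; where a reaction has more than one path, the card counts the one that bonds the substituted carbon of the alkyne to the carbon end of the dipole. The setting: electronic energy, ωB97M-V/def2-TZVP//B3LYP-D3(BJ)/def2-SVP, the gas phase; a barrier is measured from the separated molecules. The card's median barrier is 14.2 kcal/mol, and eight of ten of its barriers lie between 10.7 kcal/mol and 16.7 kcal/mol. With each member left out in turn, the median of the others misses its barrier by 1.9 kcal/mol on the mean and comes within two kcal/mol for 66% of them. This reaction's own estimate, made without it, is 14.2 kcal/mol. For this reaction the calculation gives a barrier of 16.0 kcal/mol. Among the card's barriers this one lies inside the span that holds eight of ten. The estimate is 1.8 kcal/mol too low; this miss is about as large as the card's mean error, 1.9 kcal/mol. At the saddle point, C1-C5 spans 2.20 Å to 2.29 Å over the card's middle eight tenths, is estimated at 2.25 Å and calculated at 2.19 Å; O6-C7 spans 2.26 Å to 2.39 Å over the card's middle eight tenths, is estimated at 2.32 Å and calculated at 2.39 Å.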